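Fluorine and a furan ring sit together on one ring carbon in `O=[C:5]1[CH:2]=[CH:1][C@@:4]1(F)c1ccco1>>O=[C:5]=[CH:2]/[CH:1]=[C:4](\F)c1ccco1`, and the carbonyl carbon stands right next to that carbon. The step drawn here, read from left to right, is an electrocyclic ring opening of a cyclobutenone to a vinylketene.

Which atoms make up the ring of the reactant? Four carbons, C5, C2, C1 and C4, are closed into a four-membered ring. C5 bears the carbonyl oxygen. C2 and C1 each bear one hydrogen and share the double bond of the ring. C4 is the saturated ring carbon and a stereocentre: its four neighbours are C5, C1, the fluorine and the furan ring.

How is the furan ring attached? It is joined to C4 through the carbon next to its own oxygen, and all of its bonds are drawn alike on both sides of the arrow.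

Which bond breaks? One bond does, C5-C4, the ring bond between the carbonyl carbon and the carbon that bears the fluorine. The four-membered ring is open once it has gone, and the carbons now form a chain in the order C5, C2, C1, C4.

What becomes of the other ring bonds? C5-C2 rises to a double bond. C1-C4 rises to a double bond. C2-C1 drops to a single bond.

Does any substituent change its place? None does: the two hydrogens stay on C2 and C1, and the fluorine and the furan ring stay on C4.

What is new in the product, `O=[C:5]=[CH:2]/[CH:1]=[C:4](\F)c1ccco1`? C5 now carries two double bonds, one to its oxygen and one to C2, and this is the ketene end of the open chain. C4 is now a doubly bonded carbon, bearing the fluorine and the furan ring at the other end.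

In this class one molecule passes through the saddle point; level, geometries and harmonic frequencies: B3LYP-D3(BJ)/def2-SVP; an ideal gas, 298.15 K, 1 atm; barriers count from the minimum at the reactant end of the path. A Gibbs free energy of activation adds to the electronic barrier the changes in zero-point energy, thermal enthalpy and, times minus the temperature, entropy. 26.5 kcal/mol in electronic energy, 24.9 kcal/mol in free energy: a correction of -1.6 kcal/mol. 96 reactions of the class are counted: their median correction is -1.4 kcal/mol, and four of five run from -2.0 kcal/mol to -1.0 kcal/mol; here it lies inside that range. A margin of 0.6 kcal/mol around the electronic barrier less 1.4 kcal/mol took in at least four in five of these reactions: keep it for a further reaction. 26.5 kcal/mol less 1.4 kcal/mol leaves 25.1 kcal/mol; computed: 24.9 kcal/mol; the gap, 0.2 kcal/mol, lies inside the margin.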